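In the reaction `FC(F)[C:7](=[CH2:2])[N-:6][N+:1]#[C:9]c1ccccc1>>FC(F)[C:7]1=[N:6][N:1]=[C:9](c2ccccc2)[CH2:2]1`, a phenyl ring sits on C9 and a difluoromethyl group sits on C7, while C2 is a plain methylene end with two hydrogens and no other substituent. The step drawn here, read from left to right, is a 1,5-electrocyclisation of an N-vinyl nitrile imine. The reactant is an open chain of five heavy atoms, running C2, C7, N6, N1, C9, with the methylene group at one terminus and the phenyl ring attached at the other. The difluoromethyl group branches off this chain at C7; its carbon bears one hydrogen and two fluorines, and none of its bonds is among those that change. The phenyl ring is attached to C9 through one ring carbon, and none of its bonds changes either. As drawn, C2 and C7 are joined by a double bond, C7 is joined to N6 by a single bond, the two nitrogens are joined by a single bond, and N1 is joined to C9 by a triple bond. N6 carries the formal negative charge and N1 the formal positive charge, so the molecule is neutral overall, and neither nitrogen bears a substituent. The termini of the chain are C2 and C9, and the new bond joins them: C9-C2 forms, the one bond that forms in this step. No bond breaks. C7-C2 drops to a single bond, N6-C7 rises to a double bond, and C9-N1 goes from a triple to a double bond. The product is a five-membered ring of three carbons and two adjacent nitrogens. C2 now stands between C7 and C9 as the ring methylene group, and it is the one ring atom that bears hydrogens. C7 keeps the difluoromethyl group and C9 keeps the phenyl ring, and each of these carbons is now doubly bonded to a ring nitrogen, C7 to N6 and C9 to N1. The two nitrogens stay singly bonded to each other, and the product has no formal charges. C9 goes from two bonded neighbours to three, and C2 goes from one heavy neighbour to two. No atom enters or leaves, so reactant and product are isomers. How far a bond has come means the share that it has made of its change in Wiberg bond order between the path's two ends; energies are electronic, at B3LYP-D3(BJ)/def2-SVP, in the gas phase, counted from the minimum at the reactant end of the path. 17.8 kcal/mol is the barrier, -39.1 kcal/mol the reaction energy. At the saddle point C9-C2 measures 2.41 Å (bond order 0.33). There the forming bond has come 28% of its way; in its class, 104 steps computed alike, the median is 26% and eight of ten lie between 25% and 28%: this step lies at the upper edge of that span, within a point of its end. Halved at the median of their reaction energies, -39.9 kcal/mol, these steps show a median of 26% at the saddle points of the more downhill half and of 27% in the other half: within a point of each other: in this class the two halves do not part; this step is of the less downhill half. Three classes computed alike, in the order of their median reaction energies, each with that median and with the median of how far the bonds have come at its saddle points: this step's class, 104 steps: -39.9 kcal/mol, 26%; a [2+2] cycloaddition of two ketenes to a cyclobutane-1,3-dione, 68 steps: -27.8 kcal/mol, 39%; a [1,5]-sigmatropic shift of an acyl group around a cyclopentadiene ring, 138 steps: -1.4 kcal/mol, 50%. A next step of this step's class has 2 points to allow for around the class's median: eight of ten or more of its steps keep within that. This step's reaction energy is better taken from ωB97M-V/def2-TZVP, which on the same geometries gives -50.2 kcal/mol. At ωB97M-V/def2-TZVP the median reaction energy for this step's class would be about -51 kcal/mol in place of -39.9 kcal/mol.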